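Notes on the reacting atoms, as drawn: `C[C@@:2]1(c2ncco2)[CH2:3][C:8](=O)[O:1]1>>C[C:2](c1ncco1)=[CH2:3].O=[C:8]=[O:1]`. As drawn, from left to right, this step is a loss of carbon dioxide from a beta-lactone ([2+2] cycloreversion to an alkene).

C2 carries a methyl group and an oxazole ring, the ring joined through its carbon between nitrogen and oxygen. C2 bears no hydrogen and is the stereocentre of the reactant. C3, bonded to C2, is a methylene. C8 is the carbonyl carbon of the lactone, and it holds the exocyclic oxygen. O1 is the ring oxygen, bonded to both C8 and C2. The ring has four members: O1, C2, C3 and C8. Two bonds break: C3-C8 and C2-O1. C3-C2 rises to a double bond. That gives the alkene, with a terminal methylene at C3 and the methyl group and the oxazole ring on C2. C2 has three neighbours in the alkene, and the stereocentre is gone. O1-C8 rises to a double bond, and C8 leaves with O1 and the carbonyl oxygen as carbon dioxide.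

Barriers are told in electronic energy, at B3LYP-D3(BJ)/def2-SVP; the structures are the gas-phase ones throughout, and a solvent model is laid on them in single-point calculations; a barrier is counted from the reactant at its lowest located minimum. The barrier of this step is 28.9 kcal/mol in the gas phase, 23.5 kcal/mol in a conductor-like polarizable continuum model of acetonitrile; the shift with the change of medium is -5.4 kcal/mol. Taking the 172 counted steps of the class together, the barrier shifts by a median of -4.1 kcal/mol, in eight of ten steps by -6.8 kcal/mol to -0.6 kcal/mol; this step, itself counted, lies within that span. As for a further step of this class, its barrier in the gas phase less 4.1 kcal/mol stands for the one in the conductor-like model of acetonitrile, the margin being 3.5 kcal/mol, the farthest that the span runs from its median; that margin is on the change of medium alone; more than half of the median shift is margin here (3.5 kcal/mol of 4.1 kcal/mol): the direction carries to a further step, the size much less so. With this step's own numbers the rule reads 28.9 kcal/mol less 4.1 kcal/mol, or 24.8 kcal/mol; the barrier computed in the conductor-like model of acetonitrile is 23.5 kcal/mol; the gap, 1.3 kcal/mol, lies inside the margin; had nothing been taken off, 5.4 kcal/mol would lie between the two. B3LYP-D3(BJ)/def2-SVP puts this step's gas-phase barrier too low: on the same geometries ωB97M-V/def2-TZVP gives 37.6 kcal/mol.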